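`C[SiH:2](C)[CH2:6][C:9](C1CC1)=[O:5]>>C[SiH:2](C)[O:5][C:9](C1CC1)=[CH2:6]`

`C[SiH:2](C)[CH2:6][CH:9]=[O:5]>>C[SiH:2](C)[O:5][CH:9]=[CH2:6]`

The two reactions shown share their class: either one, taken from left to right as drawn, is a 1,3-shift of a silyl group from carbon to oxygen.

The single change between the two structures is the group on C9: a cyclopropyl ring in the cyclopropyl member, a hydrogen atom in the hydrogen member. On the left-hand side, the cyclopropyl member is a ketone and the hydrogen member an aldehyde, each with a dimethylsilyl group on C6, and C6 is bonded to C9, the carbonyl carbon. On the right-hand side, each member is a silyl enol ether: the dimethylsilyl group stands on O5, O5 is bonded to C9, and C6 is a terminal methylene. The right-hand side has the Si2-O5 bond, which the left-hand side lacks, and the Si2-C6 bond is gone. C6-C9 rises to a double bond, and C9-O5 drops to a single bond. The changed group stands directly on C9 on both sides, and C9 is the atom whose bonds to C6 and O5 change.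

Right-hand side less left-hand side, taken between the reactant and the product, each at its lowest located minimum: that is either member's reaction energy; two reaction energies within 1.0 kcal/mol of each other are too close to call; otherwise the more negative one is named as the lower; the four reaction energies are electronic energies, computed at B3LYP-D3(BJ)/def2-SVP; reactants and products keep their gas-phase structures, and the solvent model is applied to these in a single-point calculation.

For the reaction energy in the gas phase the calculation returns -5.2 kcal/mol for the cyclopropyl member and -9.5 kcal/mol for the hydrogen member; the two differ by 4.3 kcal/mol, with the hydrogen member the lower.

In a conductor-like polarizable continuum model of acetonitrile the cyclopropyl member shows a reaction energy of -3.0 kcal/mol, the hydrogen member one of -7.6 kcal/mol; the difference comes to 4.6 kcal/mol, and the lower value belongs to the hydrogen member.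

The difference, the hydrogen member's reaction energy less the cyclopropyl member's, is what a formal exchange would cost or give: the hydrogen member's reaction forwards together with the cyclopropyl member's backwards.

From the gas phase to the conductor-like model of acetonitrile, +2.2 kcal/mol is the shift of the cyclopropyl member's reaction energy and +1.9 kcal/mol that of the hydrogen member's; that takes the difference from -4.3 kcal/mol to -4.6 kcal/mol: a change of 0.3 kcal/mol.

In this class, where 196 pairs of 185 reactions are counted, this change of medium shifts a reaction energy by 1.9 kcal/mol and the difference within a pair by 0.4 kcal/mol, median sizes; in eight pairs out of ten the difference changes by at most 0.7 kcal/mol; for the 145 pairs that can be ranked in the gas phase, the ranking in the conductor-like model of acetonitrile is the same in 135, reversed in none and too close to call in 10; this pair was itself counted.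

If a further pair from the class is to be judged, take the difference in the conductor-like model of acetonitrile to be its value in the gas phase: within 0.7 kcal/mol of that value eight times out of ten; the lower member stays the lower in 135 of 145 pairs that can be ranked; single reaction energies are shifted at least twice as much, 1.9 kcal/mol against 0.4 kcal/mol in the median; what is measured is the change of medium, not the error of the continuum model.

Held against that rule, this pair's difference changes by 0.3 kcal/mol, within the rule's 0.7 kcal/mol; and the hydrogen member keeps the lower reaction energy from the gas phase to the conductor-like model of acetonitrile.

How often such an estimate holds was counted on some computed cases of the class; for further cases it may hold less often.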